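Bonds to make and break in `CCC(=O)[C:8]1=[CH:5][C@@H:4](C)[N:2]=[N:7][CH2:6]1>>CCC(=O)[C:8](/[CH:5]=[CH:4]/C)=[CH2:6].[N:2]#[N:7]`: C4-N2 breaks, C6-N7 breaks, and no new pair of atoms gets joined. The step drawn here, read from left to right, is a retro-Diels-Alder loss of dinitrogen from a 3,6-dihydropyridazine to a diene.

Left side, one molecule: a six-membered ring with two neighbouring nitrogens in it. N2 and N7 are doubly bonded to each other, with N2 attached to C4 and N7 attached to C6. C4 is a stereocentre carrying a methyl group and one hydrogen; C6 is a methylene with two hydrogens. C8 and C5 share the ring's carbon-carbon double bond. C5 has one hydrogen, and C8 carries the propanoyl group, an ethyl ketone attached through its carbonyl carbon.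

Right side, two molecules. One is dinitrogen, `[N:2]#[N:7]`, where N7-N2 rises to a triple bond. The other is the open-chain diene `CCC(=O)[C:8](/[CH:5]=[CH:4]/C)=[CH2:6]`. In it C8-C6 rises to a double bond, which makes C6 a methylene end on C8. C4-C5 also rises to a double bond, with the methyl group on C4 and C8 on C5 drawn trans across it. C5-C8 drops to a single bond, linking the two double bonds. C4 stops being a stereocentre on this side.

Each reaction energy is taken between the separate, relaxed molecules of the two sides; both levels are run on one set of geometries, from B3LYP-D3(BJ)/def2-SVP; the energies are electronic, in the gas phase. At B3LYP/def2-SVP this step's reaction energy is -33.6 kcal/mol; at B3LYP-D3(BJ)/def2-SVP it is -28.9 kcal/mol: a shift of +4.7 kcal/mol. In this class, with 345 steps counted, the median shift is +3.9 kcal/mol, with eight of ten between +3.3 kcal/mol and +5.6 kcal/mol; this step is among those counted and lies inside that span. With a further step of this class in hand, its reaction energy at B3LYP/def2-SVP plus 3.9 kcal/mol stands for the one at B3LYP-D3(BJ)/def2-SVP, with a margin of 1.7 kcal/mol, that span's farthest reach from its median; such a margin covers the move from one level to the other and says nothing of the error left at the second. On this step: -33.6 kcal/mol plus 3.9 kcal/mol gives -29.7 kcal/mol; the calculation at B3LYP-D3(BJ)/def2-SVP has -28.9 kcal/mol; the difference, 0.8 kcal/mol, is inside the margin.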